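What does the step `C[CH:3](NCC(N)O)[OH:5]>>C[C:3](NCC(N)O)=[O:5].[H][H]` do at a carbon that carries a hydroxyl group, a methyl group, a hydrogen and an amine nitrogen, and what margin belongs on the barrier of a further step of its class? The class of this step gathers steps that start from one molecule, drawn from two public data sets and recomputed at one level, in each of which, as here, a hydrogen-hydrogen bond forms, a carbon-hydrogen bond breaks, a hydrogen-oxygen bond breaks and a carbon-oxygen single bond becomes a double bond. In the steps of one class the same bonds change and the same ones share an atom; the members have at most 9 non-hydrogen atoms. The reactant `C[CH:3]([OH:5])NCC(N)O` holds two carbons that each bear a hydroxyl group and a nitrogen. The reacting one is C3, a hemiaminal carbon: it bears the methyl group, the hydroxyl oxygen O5, the hydrogen H3 and the secondary amine nitrogen. O5 bears the hydrogen H5, and O5 and C3 are directly bonded, so H5 and H3 stand on neighbouring atoms. The nitrogen on C3 carries one hydrogen and a methylene group, and that methylene group is joined to the second carbon, which bears a primary amino group, a hydroxyl group and a hydrogen. The step takes one molecule to two. C3-H3 breaks, O5-H5 breaks and H5-H3 forms, while C3-O5 rises to a double bond. At the saddle point C3, O5, H5 and H3 form a ring of four atoms. New in the product `C[C:3](=[O:5])NCC(N)O` is the carbonyl group at C3, which now bears O5, the methyl group and an amide nitrogen. H5 and H3 are now bonded to each other in `[H][H]`. The two barriers are taken from the minimum at the reactant end of the path; one level serves throughout, B3LYP-D3(BJ)/def2-SVP, for geometries and harmonic frequencies too; free energies are for an ideal gas at 1 atm, 298.15 K; in this class one molecule passes through the saddle point. Zero-point energy, thermal enthalpy and entropy all change on the way up; the first two changes, and minus the temperature times the third, make the electronic barrier a free energy of activation. -5.1 kcal/mol: that is the correction of this step, whose barrier is 55.8 kcal/mol in electronic energy and 50.7 kcal/mol in free energy. 102 steps counted for the class: a median correction of -5.9 kcal/mol, four in five between -6.9 kcal/mol and -5.4 kcal/mol; this step's correction lies over that range. An estimate for a further step of the class: its electronic barrier with 5.9 kcal/mol taken off, give or take 1.0 kcal/mol; at least four counted steps in five bear that out. Checked on this step itself: 49.9 kcal/mol from the rule, 50.7 kcal/mol from the calculation, a distance of 0.8 kcal/mol, inside the margin; the margin is the greater distance from the median to an end of the range, so a step past the end nearer the median may still fall inside it.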